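The forecaster thought at once of a cycloaddition. I start there and commit to the atoms. Partner A is `[O:2]=[N+:1]([O-:5])C(F)(F)F`, which bears N1, O2 and O5, and partner B is `[CH2:6]=[CH:4]C(=O)OC`, which bears C4 and C6. N1 carries the trifluoromethyl group and two oxygens. C4 carries the ester group. C6 is the methylene end of the double bond. Both oxygens sit on N1, and both carbons belong to one double bond. O2 has to reach C6 and O5 has to reach C4. Those two bonds form, and a ring of five atoms closes: C4, O5, N1, O2, C6.

What would the saddle point look like from the structures alone? The forecaster reasoned that the trifluoromethyl group would pull electron density out of the nitro group. It thought the oxygens would become strongly electrophilic. It judged C6 to be the more polarizable end of the alkene. The forecaster concluded that O2 reaching for C6 should be the main interaction. It assumed that O5 would trail at the substituted carbon C4. It thought O5-C4 would be clearly the longer of the two distances.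

Then the height. The forecaster argued that a nitro group would be a reluctant dipole because it would have to sacrifice a strong nitrogen-oxygen double bond and its delocalization. It reasoned that a ring with nitrogen between two oxygens would not be strongly stabilizing. It thought an electron-poor dipole and an electron-poor alkene would make no strong match. From those handicaps the forecaster inferred its figure for the barrier above the complex.

Then the shape. The forecaster pictured moderately formed bonds at the saddle point. It concluded that the transition state would be central.

Now I open the calculation and take one item at a time. Along the path the bonds change in one stage. I begin with the terminal carbon. The optimised saddle point has an O2-C6 distance of 1.88 Å at the transition state. The forecast of 2.05 Å for O2-C6 was 0.17 Å too long. I move to the carbon with the ester group. There the computed structure shows an O5-C4 distance of 2.03 Å. The forecast of 2.45 Å for O5-C4 was 0.42 Å too long. I set the pair side by side. O5-C4 at the transition state, 2.03 Å, is longer than O2-C6, 1.88 Å. For scale I need the closed ring. The path finishes with an O2-C6 distance of 1.44 Å at the product end of the path and an O5-C4 distance of 1.45 Å.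

Lengths are one view. Bonding is the other. The charges are IAO charges and the bond orders are of Wiberg's kind, in the IAO basis, at B3LYP-D3(BJ)/def2-SVP. I commit to the forming pair: the saddle point holds an O2-C6 bond order of 0.51 at the transition state and an O5-C4 bond order of 0.42. What of the bonds inside each partner? Around nitrogen I find an O2-N1 bond order of 1.22 and an N1-O5 bond order of 1.27. Between the two carbons I find a C6-C4 bond order of 1.37. How far along the way is that? O2-C6 has covered 54% of the way to its product bond order, and O5-C4 has covered 45% of the way to its product bond order. The two forming bonds have made 49% of their change in bond order on average. The blind forecast that the transition state would be central holds: this is a central transition state.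

Charge is my next question. Partner A has taken up 0.21 e of charge at the transition state, and partner B has given up 0.21 e of charge at the transition state.

Now energy, and I fix the convention. What follows is electronic energy at ωB97X-D/def2-TZVP on geometries from B3LYP-D3(BJ)/def2-SVP in the gas phase wherever nothing else is named, with each barrier counted from the complex of the two partners. The cost of deforming the partners comes next. The electronic distortion energy of partner A at B3LYP-D3(BJ)/def2-SVP in the gas phase, 22.3 kcal/mol, is larger than that of partner B, 9.9 kcal/mol. The 22.3 kcal/mol of electronic energy to distort partner A, the 9.9 kcal/mol of electronic energy to distort partner B and the electronic interaction energy of -16.5 kcal/mol between them add up to the barrier of 15.7 kcal/mol in electronic energy above the separated molecules at B3LYP-D3(BJ)/def2-SVP in the gas phase. Next comes a 21.3 kcal/mol barrier in electronic energy above the complex of the two partners at B3LYP-D3(BJ)/def2-SVP in the gas phase. The depth of the complex is no sharp number here: in a double-zeta basis close partners borrow each other's basis functions, and that lowers both the complex and the transition state by a few kcal/mol against the separated molecules. What does the whole step deliver? The step comes out at a reaction energy of -8.9 kcal/mol in electronic energy between the minima at the two ends of the path at ωB97X-D/def2-TZVP//B3LYP-D3(BJ)/def2-SVP in the gas phase. Does a surrounding medium shift the climb? Going from the gas phase to a conductor-like polarizable continuum model of acetonitrile at B3LYP-D3(BJ)/def2-SVP, in electronic energy, raises the barrier, counted from the separated molecules, by 1.1 kcal/mol. Going from the gas phase to the SMD (solvation model based on density) continuum model of acetonitrile at B3LYP-D3(BJ)/def2-SVP, in electronic energy, moves the barrier, counted from the separated molecules, by 0.2 kcal/mol, which counts as about the same. That leaves the height itself, and the calculation gives a 26.8 kcal/mol barrier in electronic energy above the complex of the two partners at ωB97X-D/def2-TZVP//B3LYP-D3(BJ)/def2-SVP in the gas phase. The blind forecast of 27.0 kcal/mol for the barrier in electronic energy above the complex of the two partners at ωB97X-D/def2-TZVP//B3LYP-D3(BJ)/def2-SVP in the gas phase was 0.2 kcal/mol too high, which counts as a hit.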